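The question is how the phenyl ring of `C/[N:1]=[C:9](\CC#N)[O:8][c:7]1ccccc1` comes to stand on nitrogen in `C[N:1]([C:9](=[O:8])CC#N)[c:7]1ccccc1`, how high the barrier is, and where along the path the bonds at C7 change.

In the reactant, N1 carries a methyl group and is doubly bonded to C9. C9 carries a cyanomethyl group, a methylene carbon joined to a cyano group, and it is singly bonded to O8. O8 in turn is bonded to C7, a carbon of the six-membered phenyl ring. C7 holds no hydrogen, and its other two neighbours are ring carbons. In the product, N1 has three single bonds, to the methyl group, to C9 and to C7, and O8 is bonded to C9 alone. The cyanomethyl group stays on C9 and the methyl group stays on N1 throughout. Four bonds change in this step: C7-N1 forms and C7-O8 breaks, while O8-C9 rises to a double bond and C9-N1 drops to a single bond.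

As drawn, from left to right, this step is a Chapman rearrangement.

From the structures one would expect N1 to attack C7 within the molecule, with the phenyl ring walking from O8 to N1. The forecaster reasoned that C7 would be a poor electrophile in a ring with no electron-withdrawing groups. It thought the cyanomethyl group and the methyl group would leave this basic picture unchanged. The ring should have to become tetrahedral at C7 in the transition state. The forecaster concluded that the barrier would be high. The forecaster expected C7-N1 to change before C7-O8. It reasoned that the attack would be what lets C7 release O8. C7-O8 should lengthen decisively only beyond the transition state. The geometry at the transition state should lie roughly midway between reactant and product. The forecaster inferred that the two bond changes would be staggered and that the path would run in two stages, one of approach and one of release.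

Now the path itself. For all that comes next, barriers are counted from the minimum at the reactant end of the path; unless something else is named they are given in electronic energy, in the gas phase, at B3LYP-D3(BJ)/def2-SVP. Bond orders are Wiberg bond orders in the IAO basis.

The atom to look at is C7, bonded to O8 in the reactant and to N1 in the product. In the calculation, at 4% of the stretch of the path in which the bonds change the electronic energy at B3LYP-D3(BJ)/def2-SVP in the gas phase is 21.6 kcal/mol above the minimum at the reactant end of the path, with C7-N1 at 2.22 Å (bond order 0.07), C7-O8 at 1.45 Å (0.90).

How high is the top of the climb? It comes out as a 42.5 kcal/mol barrier in electronic energy above the minimum at the reactant end of the path at B3LYP-D3(BJ)/def2-SVP in the gas phase, beside a 43.9 kcal/mol barrier in electronic energy above the minimum at the reactant end of the path at ωB97M-V/def2-TZVP//B3LYP-D3(BJ)/def2-SVP in the gas phase. On the height of this barrier, the blind forecast of 39.0 kcal/mol for the barrier in electronic energy above the minimum at the reactant end of the path at B3LYP-D3(BJ)/def2-SVP in the gas phase lies 3.5 kcal/mol under the calculated value.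

Where on the path does that summit stand? The transition state lies at 46% of the stretch of the path in which the bonds change. The blind forecast that the transition state would be central holds: judged by how far the bond changes have come, the transition state is central.

What do the two bonds at C7 look like in the middle of the stretch? The optimised path has it that at 50% of the stretch of the path in which the bonds change the electronic energy at B3LYP-D3(BJ)/def2-SVP in the gas phase is 42.0 kcal/mol above the minimum at the reactant end of the path, with C7-N1 at 1.86 Å (bond order 0.54), C7-O8 at 1.80 Å (0.46).

Do these two bonds change together or one after the other? C7-N1 reaches half of its change at 48% of the stretch of the path in which the bonds change, and C7-O8 reaches half of its change at 49% of that stretch. Turning to the sequence, the blind forecast that C7-N1 would change before C7-O8 along the path stays open: the calculation does not settle it. For the shape of the path as a whole, the forecast that the path would run in two stages does not hold: along the path the bonds change in one stage.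

The remaining place to look at is the far part of the stretch, with the same two bonds at C7 in view. Next, at 98% of the stretch of the path in which the bonds change the electronic energy at B3LYP-D3(BJ)/def2-SVP in the gas phase is 5.1 kcal/mol above the minimum at the reactant end of the path, with C7-N1 at 1.53 Å (bond order 0.93), C7-O8 at 2.22 Å (0.04). At 98% of that stretch the path is not yet at its end: the energy there lies 24.3 kcal/mol above the minimum at the product end of the path. The step as a whole comes to a reaction energy of -19.2 kcal/mol in electronic energy between the minima at the two ends of the path at B3LYP-D3(BJ)/def2-SVP in the gas phase.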